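A: Seeing `c1cc(Cl)ccc1N(C(=C(C)C)c1ccccc1)C(=O)[CH2:1][Cl:2].C[S-:8]>>c1cccc(C(N(c2ccc(cc2)Cl)C([CH2:1][S:8]C)=O)=C(C)C)c1.[Cl-:2]`, the forecaster thought first of the carbonyl group next to C1.

B: Before its reasoning, what does the drawing fix?

A: The drawing shows a displacement of chloride from a chloroacetamide by a thiolate. In the substrate C1 is a methylene carbon bonded to the carbonyl carbon and to Cl2. The methanethiolate carries its negative charge on S8. In the product C1 is bonded to S8, and Cl2 is a chloride ion. So C1-S8 forms and C1-Cl2 breaks.

B: What was the carbonyl supposed to do?

A: The forecaster reasoned that its low-lying antibonding orbital would mix with the carbon-chlorine bond. It argued that the group would also spread the negative charge building on C1. The displacement should then be clearly easier than at a simple alkyl chloride.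

B: An amide carbonyl, though?

A: The forecaster judged an amide a somewhat weaker activator than a ketone. It reasoned that the nitrogen lone pair would be shared with the aryl and alkenyl groups, and that the carbonyl would remain fairly electrophilic.

B: And the two partners?

A: The forecaster judged thiolate a soft, polarisable nucleophile and chloride a good leaving group. It expected a clearly exothermic step and concluded that the transition state would be early.

B: What would that mean for the two bonds?

A: The forecaster expected C1-S8 to be long there, beyond its final length. It expected C1-Cl2 to be stretched.

B: Then the calculation.

A: Geometries and energies were obtained with a neural network potential, OrbMol v2. Next the convention: values are gas-phase electronic energy, counted from the complex of both partners, unless noted.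

B: How high is the climb?

A: This step has a barrier that comes to 4.0 kcal/mol. The blind guess of 7.0 kcal/mol for the barrier ended up 3.0 kcal/mol too high. The barrier belongs to one initial conformer.

B: What does the saddle point look like?

A: Charges and Wiberg bond orders are those of GFN2-xTB. The saddle point carries C1-S8 with a bond order of 0.33 in the transition structure and C1-Cl2 with a bond order of 0.53.

B: Now the distances, sulfur side.

A: The product has its new bond with C1-S8 measuring 1.82 Å at the path's end. The saddle point shows C1-S8 measuring 2.56 Å at the saddle. The guess of 2.52 Å for C1-S8 lay 0.04 Å too short.

B: And the chlorine side?

A: The optimised structures have C1-Cl2 measuring 1.83 Å at the path's reactant end, and then a C1-Cl2 distance of 2.14 Å at the saddle point. The guess of 2.23 Å for C1-Cl2 turned out 0.09 Å too long. The potential approximates ωB97M-V in def2-TZVPD.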